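Which bonds have to be made, and which broken, to pass from the left side to the right side of `Fc1ccc([N:1]=[N+:7]=[N-:6])cc1.CCO[C:5]#[CH:3]>>CCO[c:5]1[n:6][n:7][n:1](-c2ccc(F)cc2)[cH:3]1`?

The step drawn here, read from left to right, is a 1,3-dipolar cycloaddition of an azide to an alkyne.

Two bonds have to be made: N1-C3 and N6-C5. None has to be broken as drawn: every pair of atoms bonded on the left is still bonded on the right.

What are the two molecules on the left? One is an aryl azide, a chain of three nitrogens on a benzene ring that has fluorine para to the azide group. N1 is the nitrogen attached to that ring, N7 the central nitrogen with a positive formal charge, and N6 the free end with a negative formal charge. The other molecule is a terminal alkyne with the triple bond C3-C5. C5 carries an ethoxy group through its oxygen, and C3 carries a hydrogen.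

Which ends are paired? The new bond N1-C3 joins the aryl-bearing nitrogen to the hydrogen-bearing carbon. The new bond N6-C5 joins the free nitrogen end to the ethoxy-bearing carbon.

What stands on the right? The product is one neutral molecule, built on a five-membered ring of three nitrogens and two carbons.

How do the labelled atoms lie in that ring? They run C5, N6, N7, N1, C3 and back to C5, which makes C3-C5 and N7-N6 ring bonds. C3 now stands bonded to both N1 and C5, between the aryl-bearing nitrogen and the ethoxy-bearing carbon.

Energies, geometries and harmonic frequencies alike come from B3LYP-D3(BJ)/def2-SVP, gas phase; throughout this class two molecules become one; both reaction energies are differences between the separate, relaxed molecules of the two sides, product side less reactant side. A correction of +4.8 kcal/mol leads from this step's reaction energy of -78.7 kcal/mol in electronic energy to -73.9 kcal/mol with zero-point energy. Zero-point energy is what vibrations hold even at absolute zero; two molecules end as one, so free motion has turned into further vibrations, and the product side holds more zero-point energy. Whatever the class, over 22,029 computed steps in which two molecules become one, the largest with 28 non-hydrogen atoms, around a median of +4.5 kcal/mol, four in five of the corrections lie from +3.4 kcal/mol to +5.6 kcal/mol; so a step of no known class is estimated by its electronic reaction energy plus 4.5 kcal/mol, with 1.1 kcal/mol as the margin. That count is mostly of cycloadditions, though, and a whole class of any kind can lie outside its margin. For the 427 steps counted in this class alone the correction has a median of +4.9 kcal/mol and spans +4.3 kcal/mol to +5.3 kcal/mol in four cases of five; this step lies inside that range. For a further step of the class: add 4.9 kcal/mol to its electronic reaction energy to obtain the one with zero-point energy; margin 0.6 kcal/mol, as far as that range reaches from the median; what the margin covers is the correction's spread, not the error of a reaction energy. Here the rule by the count of molecules yields -74.2 kcal/mol and the calculation -73.9 kcal/mol: a gap of 0.3 kcal/mol, inside that rule's margin of 1.1 kcal/mol. With the class known, -78.7 kcal/mol plus 4.9 kcal/mol comes to -73.8 kcal/mol, which leaves 0.1 kcal/mol to the computed -73.9 kcal/mol, inside the class's margin of 0.6 kcal/mol; on this step the class's rule is the closer of the two.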